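What can be read off the drawings before anything is computed? In both reactions the diene meets `[CH2:3]=[C:9](Cl)C=O`, in which C9 carries a chlorine and the aldehyde group while C3 is the methylene end. The dienes are `[CH2:8]=[CH:7][C:1](=[CH2:5])C` and `[CH2:8]=[CH:7][C:1](=[CH2:5])Cl`. Their ends attach to form the new bonds C5-C9 and C8-C3. The one change sits on C1, methyl in one member and chloro in the other. C1 gains no new partner; it stands next to C5, an atom that does.

Can a group in that position reach the barrier at all? The forecaster reasoned that the aldehyde group and the chlorine would leave the dienophile short of electrons, and that the rate would hang on how readily the diene gives them up. A methyl group on C1 was expected to act as a mild donor and to raise the diene's occupied frontier orbital. The forecaster judged that a chlorine on C1 would pull in two directions, and that its net effect on that orbital would be close to neutral or slightly lowering. The forecaster concluded that the methyl member would have the lower barrier and named a figure for the gap.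

What has to be known now is the height of each barrier. What follows is electronic energy at ωB97M-V/def2-TZVP on geometries from B3LYP-D3(BJ)/def2-SVP in the gas phase wherever nothing else is named, with each barrier counted from the separated molecules. The blind forecast that the methyl member would have the lower barrier holds: the barrier in electronic energy above the separated molecules at ωB97M-V/def2-TZVP//B3LYP-D3(BJ)/def2-SVP in the gas phase for the methyl member, 15.1 kcal/mol, is lower than that for the chloro member, 16.6 kcal/mol. Now the size of the gap. The blind forecast of 1.5 kcal/mol for the gap by which the methyl member would lie below the other, both barriers taken in electronic energy above the separated molecules at ωB97M-V/def2-TZVP//B3LYP-D3(BJ)/def2-SVP in the gas phase, came out exactly right, which counts as a hit. Told from one member to the other, the barrier in electronic energy above the separated molecules at ωB97M-V/def2-TZVP//B3LYP-D3(BJ)/def2-SVP in the gas phase of the chloro member lies 1.5 kcal/mol above that of the methyl member.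

What has to be known about each transition state? C5 is bonded to C1, the atom that carries the changed group. The bond to ask about is C5-C9. By bond order is meant the Wiberg bond order in the IAO basis, by charge the IAO charge, at B3LYP-D3(BJ)/def2-SVP. C5-C9 at the transition state of the chloro member, 2.62 Å, is shorter than that bond at the transition state of the methyl member, 2.67 Å. C8 stands at the other end of the diene, two bonds from C1. The next bond to ask about is C8-C3, and the charges on the four atoms of the new bonds come with it. The two members are about the same in the C8-C3 distance, the charge on C8, the charge on C5, the charge on C3 and the charge on C9, all at the transition state.

How do the two forming bonds compare inside each member? At the transition state of the methyl member, C8-C3 is further along than C5-C9, with C8-C3 at 2.00 Å and C5-C9 at 2.67 Å at the transition state of the methyl member. C8-C3 is further along than C5-C9 at the transition state of the chloro member, with C8-C3 at 2.02 Å and C5-C9 at 2.62 Å at the transition state of the chloro member. Where on the path does each saddle point stand? The transition state is early in both members.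

And where does the step end? The reaction energy in electronic energy between the separate, relaxed molecules of the two sides at ωB97M-V/def2-TZVP//B3LYP-D3(BJ)/def2-SVP in the gas phase for the methyl member, -49.3 kcal/mol, and that for the chloro member, -49.4 kcal/mol, are about the same. One question remains: how much of all this hangs on the method? The barrier in electronic energy above the separated molecules at B3LYP-D3(BJ)/def2-SVP in the gas phase for the chloro member, 9.1 kcal/mol, is higher than that for the methyl member, 6.9 kcal/mol.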